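To be made in `CO[CH:8]=[C:1]=O.Fc1cc(F)cc([CH:4]=[O:6])c1>>CO[C@@H:8]1[C:1](=O)[O:6][C@H:4]1c1cc(F)cc(F)c1`: C8-C4 and C1-O6. To be broken outright: nothing, but C8-C1 drops to a single bond and C4-O6 drops to a single bond.

The step drawn here, read from left to right, is a [2+2] cycloaddition of a ketene with a carbonyl compound to a beta-lactone.

Going through the left side atom by atom. The ketene holds C8 and C1. C1 is the central carbon, double-bonded to C8 on one side and to its own oxygen on the other. That oxygen carries no label and stays on C1 all the way through, ending up as the carbonyl oxygen of the product. C1 has no hydrogen and no other substituent. C8 is the outer carbon of the ketene, and it holds one hydrogen and a methoxy group, so the atom that takes up the new bond to C4 already carries an oxygen substituent.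

The aldehyde supplies C4 and O6, the two ends of its carbonyl group. C4 holds one hydrogen and a phenyl ring. That ring bears two fluorines, both meta to the ring carbon joined to C4. O6 has no substituent at all on the left side, and its only neighbour there is C4.

Now the pairing. Carbon C8 goes to carbon C4, and carbon C1 goes to oxygen O6, so each end of the ketene's reacting double bond meets one end of the carbonyl group. Walking round the product: C8 to C1, C1 to O6, O6 to C4, C4 back to C8. The product is a four-membered ring of three carbons and one oxygen. Both C8-C1 and C4-O6 survive into it as ring bonds.

Checking each atom on the right side. C1 is now the lactone carbonyl carbon, bonded to its unlabelled oxygen, to O6 and to C8. O6 has two carbon neighbours, C1 and C4. C8 keeps its methoxy group and its hydrogen, and C4 keeps its hydrogen and the difluorophenyl ring. The two substituted ring carbons are neighbours, joined by the new bond C8-C4, and each is a stereocentre as drawn.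

At B3LYP-D3(BJ)/def2-SVP in the gas phase: electronic energies, counted from the complex of the two partners; a bond's progress is the share made of its change in Wiberg bond order between the path's two ends. The barrier comes to 11.6 kcal/mol, the reaction energy to -31.6 kcal/mol. The saddle point has C8-C4 at 2.60 Å (bond order 0.15) and C1-O6 at 1.85 Å (bond order 0.38). At the saddle point the two forming bonds have come 25% of their way on the mean; its class, 342 steps computed alike, has a median of 34%, with eight of ten from 29% to 41%: this step lies under the lower end of that span. Of these steps the half with a reaction energy of -30.7 kcal/mol or under has its saddle points at a median of 32%, the other half at 36%: in this class the two halves do not part clearly; this step is of the more downhill half. Taken class by class, 87 classes computed alike: the classes' saddle points lie at a median of 27% in the third with the most downhill median reaction energies (-107.9 kcal/mol to -31.5 kcal/mol), 39% in the middle third, 51% in the third at the uphill end (-9.5 kcal/mol to +39.7 kcal/mol); this step's class, at -30.7 kcal/mol, belongs to the middle third; for related steps textbooks know this direction, the more downhill the earlier the saddle point, as the Hammond postulate.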